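The forecaster could see the structures, the bonds that change, the level and the medium; it could see no number of the calculation. The reaction as drawn is `CO[c:5]1[cH:1][c:7](c2c(C(C(=C(C(=O)C)C2=O)C)=O)c1)O[C@@H]1O[C@H](CO)[C@H]([C@@H]([C@H]1O)O)O.[CH3:8]>>O=C(C)C1=C(C(=O)C2C=[C:5]([C@@H:1]([C:7](C=2C1=O)O[C@H]1[C@@H]([C@@H](O)[C@H](O)[C@H](O1)CO)O)[CH3:8])OC)C`. In the substrate, C1 bears a hydrogen and stands in a benzene ring between C5, which carries the methoxy group, and C7, which carries an oxygen linked to a sugar ring. That benzene ring is fused to a second six-membered ring holding two ketone carbonyl groups, an acetyl group and a methyl group. The methyl radical brings C8, and the bond C1-C8 forms. As drawn, the product bears the unpaired electron on C7, and C1 holds both a hydrogen and the methyl carbon.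

The change drawn is an addition of a small carbon radical to a ring carbon of a six-membered aromatic ring.

The forecaster assumed that additions to plain benzene rings could serve as the reference. The forecaster reasoned that the unpaired electron would be shared among C5, C7 and the ring-fusion carbon para to C1. The forecaster thought that spin on that fusion carbon would spread onto a quinone carbonyl group and give strong stabilisation. It argued that the mildly nucleophilic methyl radical should also gain from polar interaction with the electron-poor quinone system. The forecaster judged that the two flanking oxygen substituents would work against this, by adding slight hindrance and by making C1 electron-rich. Sugar hydroxyl groups might add a small attraction to the approaching radical. On balance the barrier should lie somewhat below that for benzene. The forecaster expected an early transition state, with the forming C1-C8 bond slightly longer than for an unactivated arene.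

Values are gas-phase electronic energy, counted from the isolated molecules. Both energies and geometries are those of OrbMol v2, which is a neural network potential.

The attack of C8 on C1 faces a 5.3 kcal/mol barrier. The blind guess of 6.0 kcal/mol for the barrier turned out 0.7 kcal/mol too high. The step as a whole carries a reaction energy of -25.7 kcal/mol between the isolated, relaxed molecules of the two sides. A single initial conformer stands behind the barrier.

The geometry comes next, beginning with the two ring bonds at C1. The substrate ring has a C1-C7 distance of 1.39 Å in the path's first minimum and C5-C1 at 1.39 Å at the reactant end of the path. The ring of the adduct has C1-C7 of length 1.50 Å in the path's last minimum and C5-C1 at 1.49 Å at the product end of the path, and its new bond appears as C1-C8 at 1.55 Å at the end of the path. Between those two pictures stand C1-C7 at 1.41 Å at the transition state and C5-C1 at 1.41 Å at the saddle point. For the forming bond, the calculation finds C1-C8 measuring 2.27 Å at the saddle point. The guess of 2.32 Å for C1-C8 turned out 0.05 Å too long. The potential stands in for ωB97M-V with def2-TZVPD. The energy of the separated reactants was raised by four tenths of a kcal/mol, to agree with DFT on like steps.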